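Bonds to be made and broken, by atom label, in this reaction: `CC(=O)N(C)[C:8]1=[CH:9][CH2:3][O:4][S@:7](=O)[CH2:6]1>>CC(=O)N(C)[C:8]([CH:9]=[CH2:3])=[CH2:6].O=[S:7]=[O:4]`.

The step drawn here, read from left to right, is a retro-hetero-Diels-Alder loss of sulfur dioxide from a sultine to a diene.

C6-S7 breaks and C3-O4 breaks. C6-C8 rises to a double bond, C9-C3 rises to a double bond, and O4-S7 rises to a double bond. C8-C9 drops to a single bond. Every pair of atoms that ends up bonded is bonded already in the reactant.

The reactant has a ring of six atoms: C8, C9, C3, O4, S7, C6 and back to C8. C8 and C9 share the ring's one carbon-carbon double bond, and C9 carries one hydrogen. C3 is a methylene group linking C9 to O4. C6 is a methylene group linking S7 to C8. S7 has O4 and C6 as its ring neighbours, carries an oxygen outside the ring by a double bond, and has a stereo mark as drawn. One substituent stands on the reacting atoms, on C8: an amide nitrogen with a methyl group and an acetyl group. That nitrogen and the acetyl group are outside the list of changing bonds.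

Two molecules come out of the step, and the ring is gone. One is an open diene whose double bonds are C6-C8 and C9-C3: C6 and C3 are now methylene ends, and C8 still bears the amide nitrogen. The other is sulfur dioxide, with S7 double-bonded to O4 and to its outer oxygen, and with no stereo mark left on S7. At the saddle point the reacting atoms form a ring of six atoms, exo in shape.

Counted from the reactant at its lowest located minimum: electronic energies, gas phase, geometries from B3LYP-D3(BJ)/def2-SVP throughout.

19.5 kcal/mol at B3LYP/def2-SVP, 19.0 kcal/mol at B3LYP-D3(BJ)/def2-SVP: this step's barrier moves by -0.5 kcal/mol between the two.

Of its class 82 steps are computed alike: for them that move has a median of -0.5 kcal/mol, and eight of ten lie between -2.0 kcal/mol and +0.2 kcal/mol: this step lies inside that span.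

A small median move, -0.5 kcal/mol: what counts on a next step of this class computed alike is the allowance, 1.5 kcal/mol around the barrier at B3LYP/def2-SVP with the median added: it held in eight of ten or more of these steps.

For this step too the sum came within the allowance: 19.0 kcal/mol, 0.0 kcal/mol from its barrier at B3LYP-D3(BJ)/def2-SVP; with nothing added the two barriers lie 0.5 kcal/mol apart; this step is itself among the 82 steps counted.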